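The bonds to be broken and raised in order in `N1[C@H:3]2[C@@H:2]1[C@H:1]1N[C@@H:8]21>>N1[CH:3]=[CH:8]N[CH:1]=[CH:2]1` are C3-C2, C1-C8, C3-C8 and C2-C1. In this step, as in every member of its class, two carbon-carbon bonds break and two carbon-carbon single bonds become double bonds; the members are steps that start from one molecule, all from two public data sets and recomputed here. For the class it counts which bonds change and which of them share an atom, nothing else in the molecule; no member has more than 10 non-hydrogen atoms. The reactant is a saturated tricycle of four carbons and two nitrogens. Its core is a four-membered carbon ring, bonded round from C3 to C2, C2 to C1, C1 to C8 and C8 to C3. One nitrogen bridges C3 and C2, closing a three-membered ring on the bond C3-C2; the other nitrogen bridges C1 and C8, closing another three-membered ring on the bond C1-C8. Each nitrogen carries one hydrogen, and each of the four carbons carries one hydrogen and one nitrogen. C3-C2 and C1-C8, the bonds that break, are the two bonds that a three-membered ring shares with the four-membered ring. C3-C8 and C2-C1, single bonds in the reactant, rise to double bonds. What is new in the product is one six-membered ring, with its two nitrogens opposite each other and the double bonds C3-C8 and C2-C1 between them; each of the four carbons now bears one hydrogen, one nitrogen and a double bond. Electronic energies in the gas phase, barriers from the minimum at the reactant end of the path; both levels on geometries from B3LYP-D3(BJ)/def2-SVP. This step's barrier is 50.6 kcal/mol at M06-2X/def2-TZVP and 50.0 kcal/mol at ωB97M-V/def2-TZVP: it moves by -0.6 kcal/mol. Eight of ten of the 67 steps of its class computed alike show a move between -0.6 kcal/mol and +3.0 kcal/mol, with a median of +2.1 kcal/mol: this step lies at the lower edge of that span. The class moves by +2.1 kcal/mol in the median, by less than its allowance; on a single step the median may help or not; for a next step of this class computed alike, add the class's median to its barrier at M06-2X/def2-TZVP and allow 2.7 kcal/mol either way for the barrier at ωB97M-V/def2-TZVP: of the steps counted, eight of ten or more bear that out. This step's own barriers, 50.6 kcal/mol at M06-2X/def2-TZVP and 50.0 kcal/mol at ωB97M-V/def2-TZVP, differ by 0.6 kcal/mol; once the median is added the distance is 2.7 kcal/mol (the sum: 52.7 kcal/mol): within the allowance; here the barrier at M06-2X/def2-TZVP taken as it is lies nearer than the sum. The 67 steps counted include this step.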